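`C/[N:9]=[N+:1](\C)[N-:7]C(=O)C(F)(F)F.Cl[C:2]#[CH:3]>>C[N:9]1[N:1](C)[N:7](C(=O)C(F)(F)F)[CH:3]=[C:2]1Cl`

`CN(C)C(=O)[N-:7]/[N+:1](C)=[N:9]/C.Cl[C:2]#[CH:3]>>CN(C)C(=O)[N:7]1[N:1](C)[N:9](C)[C:2](Cl)=[CH:3]1`

Read from left to right, both reactions drawn here are of one class: each is a 1,3-dipolar cycloaddition of an azimine to an alkyne.

The trifluoroacetyl member and the dimethylcarbamoyl member use the same alkyne, chloroacetylene, with chlorine on C2 and hydrogen on C3. They also share the same three-nitrogen chain in the azimine. N9 carries a methyl group and is drawn double-bonded to N1; N1 carries a second methyl group and the formal plus charge; N7 carries the formal minus charge and a group joined through its carbonyl carbon. The two ends of that chain, N9 and N7, are the atoms that meet the alkyne. In both reactions two bonds form: N9-C2 joins the end with the methyl group to the carbon with the chlorine, and N7-C3 joins the other end to the carbon with the hydrogen. No bond breaks outright. N9-N1 drops to a single bond, and C2-C3, a triple bond in the alkyne, is drawn as a double bond in the product. The one change between the members is the group on N7: trifluoroacetyl in one, dimethylcarbamoyl in the other. Its carbonyl carbon is bonded directly to N7, an atom that forms a new bond. Each product is a five-membered ring of N9, N1, N7, C3 and C2, with methyl groups on N9 and N1, chlorine on C2 and the varied group on N7.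

Each structure is optimised at B3LYP-D3(BJ)/def2-SVP, and the harmonic frequencies are computed on it at the same level; gaps of 1.0 kcal/mol or less are left uncalled; the barriers are given at B3LYP-D3(BJ)/def2-SVP, in the gas phase, all of them; for either member a barrier is the height above the separated molecules; to get the zero-point-corrected energy, the harmonic vibrations' zero-point energy is added to the electronic energy.

In electronic energy the barrier is 6.3 kcal/mol for the trifluoroacetyl member and 8.7 kcal/mol for the dimethylcarbamoyl member: the two lie 2.4 kcal/mol apart, and the trifluoroacetyl member has the lower barrier.

For the trifluoroacetyl member the barrier in the zero-point-corrected energy is 7.0 kcal/mol, for the dimethylcarbamoyl member it is 9.8 kcal/mol; between the two lies a gap of 2.8 kcal/mol, the trifluoroacetyl member being the lower.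

Between electronic energy and the zero-point-corrected energy the two barriers move by +0.7 kcal/mol (the trifluoroacetyl member) and +1.1 kcal/mol (the dimethylcarbamoyl member); the gap, the dimethylcarbamoyl member's barrier less the trifluoroacetyl member's, goes from +2.4 kcal/mol to +2.8 kcal/mol: a move of 0.4 kcal/mol.

With 532 pairs of 359 reactions of this class counted, a barrier's move has a median size of 0.9 kcal/mol, a gap's move one of 0.2 kcal/mol, and eight of ten gaps move by no more than 0.3 kcal/mol; of the 355 pairs whose gap is called in electronic energy, the order in the zero-point-corrected energy is the same in 342, the reverse in none and too close to call in 13; this pair is among those counted.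

If a further pair of this class is in question, take the gap in electronic energy as the estimate of the gap in the zero-point-corrected energy, usually to within 0.3 kcal/mol; against a gap's 0.2 kcal/mol, a barrier's own median move is 0.9 kcal/mol: twice as much or more; these numbers are on the change of the kind of energy alone, not on how true the harmonic treatment is.

Worked on this pair: a move of 0.4 kcal/mol, beyond the allowance of 0.3 kcal/mol; the trifluoroacetyl member has the lower barrier in electronic energy and in the zero-point-corrected energy alike: the order holds.

How often such an estimate holds was counted on some computed cases of the class; for further cases it may hold less often.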